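`C=C[S:9]CC.C[C:3](=[O:5])[O:4][OH:2]`

S9 in `C=CSCC` carries two groups, a vinyl group and an ethyl group. In `C[C:3](=[O:5])[O:4][OH:2]` the carbon C3 carries a methyl group, the double-bonded O5 and the single-bonded O4. O4 is joined to O2, and O2 carries H2. The reactants hold one oxygen-oxygen bond, O2-O4. The reaction as drawn is `C=C[S:9]CC.C[C:3](=[O:5])[O:4][OH:2]>>C=C[S@:9](CC)=[O:2].C[C:3]([OH:5])=[O:4]`.

Which atom ends up on the sulfur? In `C=C[S@@:9](=[O:2])CC` S9 is bonded to O2, the end oxygen of the peroxide link, and the vinyl and ethyl groups stay in place. S9-O2 forms and O2-O4 breaks, so O2 passes from O4 to the sulfur. S9 has two neighbours in the sulfide and three in the sulfoxide, and the product is drawn with a defined configuration at that atom. The carbon-carbon double bond of the vinyl group stands on both sides of the arrow, so it is among none of the bonds that change.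

What becomes of the hydrogen? H2 stands on O2 in the reactant and on O5 in the product. O2-H2 breaks and H2-O5 forms, so the oxygen that leaves for the sulfur does so without its hydrogen.

What remains of the peroxy acid? In `C[C:3](=[O:4])[OH:5]` C3 still carries its methyl group and the same two oxygens, O4 and O5. O4-C3 rises to a double bond and C3-O5 drops to a single bond, so the carbonyl role passes from O5 to O4. Two bonds form, two bonds break and two change order, all six in the same step.

How high is the barrier to this oxygen transfer, and how far does it differ from one setting to another?

Each number in a solvent rests on single points at the gas-phase geometries, in electronic energy at B3LYP-D3(BJ)/def2-SVP, and is set against the gas phase; the barrier is counted from the complex of the two partners; up to 0.5 kcal/mol counts as about the same. The calculation gives this step a barrier of 14.3 kcal/mol in the gas phase. In the conductor-like model acetonitrile lowers the barrier by 4.4 kcal/mol and toluene lowers it by 2.3 kcal/mol. In SMD acetonitrile lowers the barrier by 2.4 kcal/mol and toluene lowers it by 1.1 kcal/mol. For acetonitrile SMD leaves the barrier 2.0 kcal/mol above the conductor-like model's, the larger of the two gaps between the models.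

What happens to the charge on the reacting atoms?

By charge is meant the IAO charge. The named atoms are S9 of the sulfide and C3, O2, O4, O5 and H2 of the peroxy acid, where S9-O2 and H2-O5 form, O2-H2 and O2-O4 break, O4-C3 rises to a double bond and C3-O5 drops to a single bond. The named atoms bear 0.71 e more charge, whatever its sign, at the transition state than at the reactant end of the path. Of every 100 steps computed alike whose named atoms bear over 0.10 e more charge, signs aside, at the transition state, acetonitrile in the conductor-like model lowers the barrier in 64, leaves it about the same in 21 and raises it in 15: this step is one of the 64 with the lower barrier; in SMD acetonitrile lowers this step's barrier.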